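`O=[N+]([O-])c1cccc([N:7]=[N+:5]=[N-:2])c1.N#C[C:8](C#N)=[CH2:3]`

How does this azide end up in a ring with this alkene, and how high is the way there?

Two bonds have to be made, N7-C3 and N2-C8, in the reaction `O=[N+]([O-])c1cccc([N:7]=[N+:5]=[N-:2])c1.N#C[C:8](C#N)=[CH2:3]>>N#C[C:8]1(C#N)[N:2]=[N:5][N:7](c2cccc([N+](=O)[O-])c2)[CH2:3]1`. Nothing in the drawing breaks outright. Let us read each partner atom by atom. In the azide, N7 carries the benzene ring, and that ring holds a nitro group meta to the azide chain. N5 is the central nitrogen, with a formal positive charge, and N2 is the terminal nitrogen, with a formal negative charge. In the alkene, C3 is the methylene end, and C8 holds the two cyano groups. C3-C8 drops to a single bond, and so does N5-N7. N2-N5 is drawn double on both sides. In the product, N5 and N2 carry no formal charge, C3 stands between N7 and C8, and C8 stands between C3 and N2. The product has a five-membered ring of three nitrogens and two carbons.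

As drawn, from left to right, this step is a 1,3-dipolar cycloaddition of an azide to an alkene.

Now we can follow the path, and two conventions come in here. A word on terms: by bond order is meant the Wiberg bond order in the IAO basis, by charge the IAO charge. For the numbers, energies are given in electronic energy at B3LYP-D3(BJ)/def2-SVP in the gas phase and a barrier is counted from the complex of the two partners, unless something else is named. The path has a single stage.

Look at the atom pairs N7 and C3, and N2 and C8: the point at 3% of the stretch of the path in which the bonds change has an electronic energy at B3LYP-D3(BJ)/def2-SVP in the gas phase of 7.4 kcal/mol above the complex of the two partners, with 2.42 Å for N7-C3 (bond order 0.09), 2.85 Å for N2-C8 (0.03).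

Where does the transition state lie? The transition state is reached at 46% of the stretch of the path in which the bonds change.

How high is that summit? The climb comes out as a 17.9 kcal/mol barrier at B3LYP-D3(BJ)/def2-SVP in the gas phase, in electronic energy, above the complex of the two partners, beside a 21.3 kcal/mol barrier at ωB97M-V/def2-TZVP//B3LYP-D3(BJ)/def2-SVP in the gas phase, in electronic energy, above the complex of the two partners.

How far have the forming bonds come at that summit? Early or late is judged here by the bond orders: on average the two forming bonds have come 37% of their way at the transition state (early under 40%, late over 60%), which makes it early; the place on the way, in per cent of the stretch, is a second measure.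

Where do N7-C3 and N2-C8 stand on the other side of the summit? The point at 98% of the stretch of the path in which the bonds change has an electronic energy at B3LYP-D3(BJ)/def2-SVP in the gas phase of 5.7 kcal/mol below the complex of the two partners, with 1.49 Å for N7-C3 (bond order 0.94), 1.67 Å for N2-C8 (0.82).

Then from the point at 98% of that stretch the energy has 4.7 kcal/mol yet to fall to the minimum at the product end of the path. For the whole step the calculation gives a -10.4 kcal/mol reaction energy at B3LYP-D3(BJ)/def2-SVP in the gas phase, in electronic energy, between the minima at the two ends of the path.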